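Three bonds carry the drawn change in `[H]/[O+]=[C-:6]\[O:1][CH2:7][CH2:8]C>>O[CH:6]=[O:1].C[CH:8]=[CH2:7]`: C6-H8 forms, while C8-H8 breaks and C7-O1 breaks. In the reactant `[H]/[O+]=[C-:6]\[O:1][CH2:7][CH2:8]C`, C6 is written with a negative formal charge beside a protonated, positively charged oxygen, and it is joined through O1 to the methylene carbon C7. The neighbouring carbon C8 bears a methyl group and the hydrogen H8 that is to be handed over. Once the former H8 sits on C6 and the link between C7 and O1 is gone, the chain falls into two neutral molecules, `[O:1]=[CH:6]O` and `[CH2:7]=[CH:8]C`; in the drawings C8-C7 and C6-O1 each rise to a double bond, while the bond from C6 to the protonated oxygen drops to a single bond. At the saddle point the reacting atoms form a ring of five atoms, made up of C6, O1, C7, C8 and H8.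

The saddle point and the minima on both sides of it were optimised at B3LYP-D3(BJ)/def2-SVP in the gas phase; every other level enters as a single point on those same structures. What this case can show is therefore narrow. How high is the barrier of this fragmentation, and by how much does the number move when the level is changed while the structures stay as they are? As to convention, what follows is electronic energy at B3LYP-D3(BJ)/def2-SVP in the gas phase wherever nothing else is named, with each barrier counted from the minimum at the reactant end of the path.

The shifts come before the absolute values. With the same basis set retained, going from B3LYP-D3(BJ)/def2-SVP to B3LYP/def2-SVP//B3LYP-D3(BJ)/def2-SVP, in electronic energy in the gas phase, moves the barrier, counted from the minimum at the reactant end of the path, by 0.5 kcal/mol, which counts as about the same. For the third level the finding is different: going from B3LYP-D3(BJ)/def2-SVP to ωB97M-V/def2-TZVP//B3LYP-D3(BJ)/def2-SVP, in electronic energy in the gas phase, raises the barrier, counted from the minimum at the reactant end of the path, by 6.5 kcal/mol.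

With the shifts stated, the barriers themselves can be set side by side in the same order of levels: the barrier in electronic energy above the minimum at the reactant end of the path in the gas phase, always with the saddle point and the minima on both sides as optimised at B3LYP-D3(BJ)/def2-SVP, comes to 29.0 kcal/mol at B3LYP-D3(BJ)/def2-SVP, 29.5 kcal/mol at B3LYP/def2-SVP and 35.4 kcal/mol at ωB97M-V/def2-TZVP.

The energy balance of the step is a separate matter, and it was evaluated at the same three levels. How does the pair of product molecules stand relative to the reactant minimum? The geometry's own level yields a reaction energy of -28.8 kcal/mol in electronic energy between the minima at the two ends of the path at B3LYP-D3(BJ)/def2-SVP in the gas phase. The second level returns a reaction energy of -29.3 kcal/mol in electronic energy between the minima at the two ends of the path at B3LYP/def2-SVP//B3LYP-D3(BJ)/def2-SVP in the gas phase. The third entry in this series is a reaction energy of -26.1 kcal/mol in electronic energy between the minima at the two ends of the path at ωB97M-V/def2-TZVP//B3LYP-D3(BJ)/def2-SVP in the gas phase.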